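We draw the isopropyl member as `[CH2:5]=[CH:9][C@@H:2](C(C)C)[N+:4](C)(C)[O-:8]` and the cyclobutyl member as `[CH2:5]=[CH:9][C@H:2](C1CCC1)[N+:4](C)(C)[O-:8]`. Each has a positively charged nitrogen, N4, carrying two methyl groups and a negatively charged oxygen, O8. N4 is bonded to C2, and C2 also carries a vinyl group, with C9 double-bonded to the end carbon C5. With labels, the isopropyl reaction is `CC(C)[C@H:2]([CH:9]=[CH2:5])[N+:4](C)(C)[O-:8]>>CC(C)/[CH:2]=[CH:9]/[CH2:5][O:8][N:4](C)C`. Reading across the arrow, C5-O8 forms and C2-N4 breaks. C9-C2 rises to a double bond and C5-C9 drops to a single bond. The cyclobutyl member goes the same way on the same labels, as `C[N+:4](C)([C@@H:2](C1CCC1)[CH:9]=[CH2:5])[O-:8]>>C[N:4](C)[O:8][CH2:5]/[CH:9]=[CH:2]/C1CCC1`.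

The one thing we change is the group on C2, an atom that loses a bond. The cyclobutyl group is a four-membered ring, and the isopropyl group is a carbon bearing two methyl groups.

We have a forecast in hand, made from the structures alone. One would expect the two groups to be broadly comparable at C2, both being secondary carbons. The forecaster reasoned that the cyclobutyl group would be compact and that it would stand in the way of the departing nitrogen less than the isopropyl methyls. It thought the ring bonds could donate slightly better into the positive character developing at C2. The forecaster expected some offset from the isopropyl side, which should gain more relief as the tetrahedral centre loosens. The forecaster concluded that the cyclobutyl member would have the slightly lower barrier, and that the gap should be small because the substituent would sit one bond removed from the bonds that change.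

Now the convention for our energies: the level is ωB97M-V/def2-TZVP//B3LYP-D3(BJ)/def2-SVP in the gas phase, the energies are given in electronic energy and a barrier is counted from the reactant at its lowest located minimum, unless something else is named. On the direction of the effect, the blind forecast that the cyclobutyl member would have the lower barrier does not hold: the barrier in electronic energy above the reactant at its lowest located minimum at ωB97M-V/def2-TZVP//B3LYP-D3(BJ)/def2-SVP in the gas phase for the cyclobutyl member, 21.3 kcal/mol, is higher than that for the isopropyl member, 20.1 kcal/mol. As for the size of the gap, the blind forecast of 1.0 kcal/mol for the gap by which the cyclobutyl member would lie below the other, both barriers taken in electronic energy above the reactant at its lowest located minimum at ωB97M-V/def2-TZVP//B3LYP-D3(BJ)/def2-SVP in the gas phase, came out 2.2 kcal/mol too large. Between the two members, the barrier in electronic energy above the reactant at its lowest located minimum at ωB97M-V/def2-TZVP//B3LYP-D3(BJ)/def2-SVP in the gas phase of the cyclobutyl member lies 1.2 kcal/mol above that of the isopropyl member.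

Let us look at each transition state in turn. How far has each bond come? To read that, bond orders are Wiberg bond orders in the IAO basis and charges are IAO charges, at B3LYP-D3(BJ)/def2-SVP. The varied group sits on C2. The bond to ask about next is C2-N4, and then C5-O8. At the transition state of the isopropyl member, C2-N4 is further along than C5-O8. At the transition state of the cyclobutyl member, C5-O8 is less advanced than C2-N4. Setting the two saddle points side by side, the two members are about the same in the share of its change in bond order that C5-O8 has made, the share of its change in bond order that C2-N4 has made, the charge on C5, the charge on C2, the charge on N4 and the charge on O8, all at the transition state.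

Where on the path does each saddle point sit? The transition state is early in both members.

And where does the step end? The reaction energy in electronic energy between the reactant and the product, each at its lowest located minimum at ωB97M-V/def2-TZVP//B3LYP-D3(BJ)/def2-SVP in the gas phase for the isopropyl member, -14.5 kcal/mol, is lower than that for the cyclobutyl member, -12.4 kcal/mol.

We close on the two barriers once again, now taken at the level of the geometries: the barrier in electronic energy above the reactant at its lowest located minimum at B3LYP-D3(BJ)/def2-SVP in the gas phase for the isopropyl member, 10.8 kcal/mol, and that for the cyclobutyl member, 10.6 kcal/mol, are about the same.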